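`CC(=O)O[C:1](/[CH:9]=[N:4]/C)=[C:7](\C)[CH3:3]`

What does putting an acetoxy group on C1 in place of an isopropyl group do to this hydrogen shift?

Start with the drawings. The acetoxy member is `CC(=O)O[C:1](/[CH:9]=[N:4]/C)=[C:7](\C)[CH3:3]>>CC(=O)O/[C:1](=[CH:9]/[NH:4]C)[C:7](C)=[CH2:3]`, and the isopropyl member is `CC(C)[C:1](/[CH:9]=[N:4]/C)=[C:7](\C)[CH3:3]>>CC(C)/[C:1](=[CH:9]/[NH:4]C)[C:7](C)=[CH2:3]`. Follow the chain in either one: C3 is a methyl carbon on C7, C7 is double-bonded to C1, C1 carries C9, and C9 is double-bonded to the imine nitrogen N4. In both members H3-C3 breaks and H3-N4 forms. C3-C7 and C1-C9 rise to double bonds, while C7-C1 and C9-N4 drop to single bonds. The group that varies stands on C1, inside the chain, and C1 is neither the carbon that gives up H3 nor the atom that takes it.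

What could one say from the structures alone? The forecaster reasoned, mistakenly, that the oxygen of the acetoxy group would push electrons through the carbon-carbon double bond into the imine; the oxygen and the imine both stand on C1, so that push reaches C7 and not the imine. It reasoned that the supposed push into the imine would stabilise the reactant more than the transition state, which should raise the barrier of the acetoxy member. It expected the ester group to work slightly against the partial positive character developing near N4. The forecaster pictured the branched isopropyl group pressed against the imine carbon and the methyl on C7, and it expected that pressure to ease on the way to the transition state. Both effects should point the same way. The forecaster expected the isopropyl member to have the lower barrier, and it guessed how wide the gap would be.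

Energies are given in electronic energy at ωB97M-V/def2-TZVP//B3LYP-D3(BJ)/def2-SVP in the gas phase, unless something else is named, and a barrier is counted from the reactant at its lowest located minimum. The blind forecast that the isopropyl member would have the lower barrier holds: the barrier in electronic energy above the reactant at its lowest located minimum at ωB97M-V/def2-TZVP//B3LYP-D3(BJ)/def2-SVP in the gas phase for the acetoxy member, 30.8 kcal/mol, is higher than that for the isopropyl member, 27.9 kcal/mol. As for the size of the gap, the blind forecast of 2.5 kcal/mol for the gap by which the isopropyl member would lie below the other, both barriers taken in electronic energy above the reactant at its lowest located minimum at ωB97M-V/def2-TZVP//B3LYP-D3(BJ)/def2-SVP in the gas phase, came out 0.4 kcal/mol too small, which counts as a hit. Set side by side, the barrier in electronic energy above the reactant at its lowest located minimum at ωB97M-V/def2-TZVP//B3LYP-D3(BJ)/def2-SVP in the gas phase of the acetoxy member lies 2.9 kcal/mol above that of the isopropyl member.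

Now look inside the two transition states. Charges are IAO charges and bond orders are Wiberg bond orders in the IAO basis, at B3LYP-D3(BJ)/def2-SVP. The bonds to ask about are H3-C3 and H3-N4, the two that carry H3. At the transition state of the acetoxy member, H3-C3 and H3-N4 are about equally far along. Turning to the other member, H3-C3 and H3-N4 are about equally far along at the transition state of the isopropyl member. On the position along the path, the transition state is central in both members. The two members are about the same in the mean share of their change in bond order that the two forming and breaking bonds have made, the charge on H3, the charge on C3, the charge on N4 and the synchronicity, all at the transition state.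

The step ends at `C=C(C)/C(=C\NC)OC(C)=O` and `C=C(C)/C(=C\NC)C(C)C`, and the reaction energy in electronic energy between the separate, relaxed molecules of the two sides at ωB97M-V/def2-TZVP//B3LYP-D3(BJ)/def2-SVP in the gas phase for the isopropyl member, 2.8 kcal/mol, is lower than that for the acetoxy member, 5.3 kcal/mol. One more pair of barriers remains to be set beside the first: the barrier in electronic energy above the reactant at its lowest located minimum at B3LYP-D3(BJ)/def2-SVP in the gas phase for the acetoxy member, 27.1 kcal/mol, is higher than that for the isopropyl member, 24.0 kcal/mol.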